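Start with what is drawn. The reactant `N[c:8]1[cH:3]n[n:7][nH:1]1` is a five-membered ring of two carbons and three nitrogens. C8 carries an amino group outside the ring and sits between C3 and N1, which bears its own hydrogen. C3 carries H3 and has a ring nitrogen on its other side. N7 is the ring nitrogen next to N1. In the product `N[C@H:8]1[C:3]#[N+][N-:7][NH:1]1` the hydrogen has moved one position over: C3-H3 breaks and C8-H3 forms. C8 ends up with four single bonds, to the amino group, the former H3, C3 and N1. C3 is drawn with a triple bond to its neighbouring nitrogen, which has a formal positive charge, and N7 has the formal negative charge. H3, C3 and C8 make up a ring of three atoms as the hydrogen crosses.

What would one guess from this alone? The forecaster reasoned that the ring would give up its delocalised bonding and would have to hold a triple bond and separated charges. It expected the step to cost a great deal of energy for that reason, and it expected a transition state lying toward the product side. The forecaster pictured H3 bridging the two carbons, and it thought that the old bond to C3 would have to stretch before the new bond to C8 could tighten. The forecaster thought that no intermediate would appear along the way.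

Two conventions are needed to follow the hydrogen across: bond orders are Wiberg bond orders in the IAO basis, and unless something else is named, an energy here is an electronic energy at B3LYP-D3(BJ)/def2-SVP in the gas phase, and a barrier is counted from the minimum at the reactant end of the path.

The thing to watch is H3 and its distance to each carbon. On the way up, at 29% of the stretch of the path in which the bonds change the electronic energy at B3LYP-D3(BJ)/def2-SVP in the gas phase is 77.6 kcal/mol above the minimum at the reactant end of the path, with C8-H3 at 1.44 Å (bond order 0.24), C3-H3 at 1.23 Å (0.66). Next, look for the place where the energy tops out and check again which carbon holds the hydrogen. There, at 64% of that stretch the energy is 89.1 kcal/mol, with C8-H3 at 1.18 Å (bond order 0.67), C3-H3 at 1.59 Å (0.21).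

That top point is the saddle point of the hydrogen shift, and the transition state lies at 64% of the stretch of the path in which the bonds change. On its position: the blind forecast that the transition state would be late holds: judged by how far the bond changes have come, the transition state is late. On the number of events along the way: the forecast that the path would run in one stage holds: the path runs in one stage.

How do the two bonds to hydrogen share the work? The calculation gives a marker for each bond: C3-H3 reaches half of its change at 41% of the stretch of the path in which the bonds change, and C8-H3 reaches half of its change at 44% of that stretch. At the top, C3-H3 and C8-H3 are about equally far along at the transition state. On the sequence: the blind forecast that C3-H3 would change before C8-H3 along the path stays open: the calculation does not settle it.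

That leaves the height of the climb. For the path itself the calculation gives a barrier of 89.1 kcal/mol in electronic energy above the minimum at the reactant end of the path at B3LYP-D3(BJ)/def2-SVP in the gas phase. A second energy evaluation on the same geometries gives a barrier of 84.3 kcal/mol in electronic energy above the minimum at the reactant end of the path at ωB97M-V/def2-TZVP//B3LYP-D3(BJ)/def2-SVP in the gas phase. On the height: the blind forecast of 72.0 kcal/mol for the barrier in electronic energy above the minimum at the reactant end of the path at B3LYP-D3(BJ)/def2-SVP in the gas phase came out 17.1 kcal/mol too low.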